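We begin with the bonds that have to be made and broken, and for that we put the whole step on the board: `COC[C:2]([C-:8](C(F)(F)F)[N+:7](C)=[CH2:1])=[O:6]>>COC[C:2]1=[C:8](C(F)(F)F)[N:7](C)[CH2:1][O:6]1`. Reading across, C1-O6 forms, and that is the one new bond; no bond breaks outright. In the same step N7-C1 drops to a single bond, C2-O6 drops to a single bond and C8-C2 rises to a double bond. The left side carries a formal plus on N7 and a formal minus on C8, with the trifluoromethyl group on C8. The right side carries no formal charge, and O6, C2, C8, N7 and C1 make a ring of five atoms. As drawn, from left to right, this step is a ring closure of an acyl azomethine ylide to a 4-oxazoline.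

We have the saddle point and the minima on both sides from an optimisation at B3LYP-D3(BJ)/def2-SVP, in gas phase. Every other level we bring in is a single point on those structures. How high does the saddle point stand above the reactant at the level of the optimisation? What does each other level give for that saddle point? And how far does each of those numbers lie from the first one?

What follows is electronic energy at B3LYP-D3(BJ)/def2-SVP in the gas phase, with each barrier counted from the reactant at its lowest located minimum, wherever nothing else is named. The closure of C1-O6 faces a barrier of 4.8 kcal/mol at B3LYP-D3(BJ)/def2-SVP in the gas phase, in electronic energy, above the reactant at its lowest located minimum. Next on the board we write a barrier of 5.0 kcal/mol at B3LYP/def2-SVP//B3LYP-D3(BJ)/def2-SVP in the gas phase, in electronic energy, above the reactant at its lowest located minimum. The line below it holds a barrier of 2.4 kcal/mol at ωB97M-V/def2-TZVP//B3LYP-D3(BJ)/def2-SVP in the gas phase, in electronic energy, above the reactant at its lowest located minimum. Under that we write a barrier of 2.8 kcal/mol at ωB97X-D/6-311+G(d,p)//B3LYP-D3(BJ)/def2-SVP in the gas phase, in electronic energy, above the reactant at its lowest located minimum.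

Now the energy of the whole step. For the level of the optimisation the entry is a -9.4 kcal/mol reaction energy at B3LYP-D3(BJ)/def2-SVP in the gas phase, in electronic energy, between the reactant and the product, each at its lowest located minimum. Next to it stands a -10.6 kcal/mol reaction energy at B3LYP/def2-SVP//B3LYP-D3(BJ)/def2-SVP in the gas phase, in electronic energy, between the reactant and the product, each at its lowest located minimum. Then comes a -15.4 kcal/mol reaction energy at ωB97M-V/def2-TZVP//B3LYP-D3(BJ)/def2-SVP in the gas phase, in electronic energy, between the reactant and the product, each at its lowest located minimum. The closing line of this column holds a -14.0 kcal/mol reaction energy at ωB97X-D/6-311+G(d,p)//B3LYP-D3(BJ)/def2-SVP in the gas phase, in electronic energy, between the reactant and the product, each at its lowest located minimum.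

That leaves the shifts of the barrier against the level of the optimisation, taken in the same order as the barriers. From B3LYP-D3(BJ)/def2-SVP to B3LYP/def2-SVP//B3LYP-D3(BJ)/def2-SVP the barrier, counted from the reactant at its lowest located minimum, moves by 0.2 kcal/mol: the two values count as about the same; both barriers are in electronic energy in the gas phase. Next, from B3LYP-D3(BJ)/def2-SVP to ωB97M-V/def2-TZVP//B3LYP-D3(BJ)/def2-SVP the barrier, counted from the reactant at its lowest located minimum, falls by 2.4 kcal/mol; both barriers are in electronic energy in the gas phase. And on the bottom line of the board, from B3LYP-D3(BJ)/def2-SVP to ωB97X-D/6-311+G(d,p)//B3LYP-D3(BJ)/def2-SVP the barrier, counted from the reactant at its lowest located minimum, falls by 2.0 kcal/mol; both barriers are in electronic energy in the gas phase.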